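The rings first: a morpholine sits at the centre, carrying a fluorobenzene through a sulfonyl group on its nitrogen, a cyclopropane directly on one carbon beside that nitrogen, and a second cyclopropane on the other carbon beside it. The first cyclopropane also bears a methylene leading to an amide with a piperazine, whose far nitrogen holds an acetyl group. Here is the drawing: `C1N(CCN(C1)C(=O)C[C:9]1([C@@H:5]2[N:1](S(c3ccc(cc3)F)(=O)=O)[C@H:4]([CH:8]3[CH2:3]C3)[CH2:6][O:7][CH2:2]2)CC1)C(=O)C`.

The motion is a morpholine ring moving out of its chair. Going round, the ring passes through N1, C5, C2, O7, C6 and C4. The sulfonyl group sits on N1, the cyclopropane carbon C9 on C5 and the cyclopropane carbon C8 on C4, which gathers the substituents on one stretch of the ring, while C2, O7 and C6 carry no substituents. Both geometries and energies were obtained with OrbMol v2, which is a neural network potential.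

The drawing leaves some things open. Which chair do we start from, and is it the lower one? Where does the ring go from there? Does the sulfonyl nitrogen change shape on the way? Does anything hanging on the ring move along with it?

The chair is the one in which C9 on C5 is axial and C8 on C4 is axial. Whether this chair is the lower of the two was not computed. A chair stands at the start and a boat-like form at the end. The total pucker of the ring goes from 0.52 Å in the chair to 0.52 Å at the top of the barrier and to 0.66 Å in the boat-like form. The sum of the three bond angles at N1 reads 352° at the top of the barrier, against about 355° in the chair and about 355° in the boat-like form. The group joined through C4-C8 turns as well. The potential aims to copy ωB97M-V in def2-TZVPD.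

Now the energies of this walk. Counting starts at the starting form, with gas-phase electronic energy. The ring climbs over a barrier of 8.0 kcal/mol. The path began from a single starting conformer. Counted from the start, the final form is 4.3 kcal/mol higher. The boat-like form then faces a barrier of 3.7 kcal/mol for the way back. Other ways out of this chair, and the other chair, were not computed.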